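`N#C[C:1]1(C#N)[CH2:2][N:4]1c1cccc([N+](=O)[O-])c1`

C1 carries two cyano groups, C2 is a bare methylene, and N4 carries a phenyl ring bearing a nitro group. These three atoms make up the ring of the reactant. That ring is three-membered. What do the structures demand of these atoms? The reaction as drawn is `N#C[C:1]1(C#N)[CH2:2][N:4]1c1cccc([N+](=O)[O-])c1>>N#C[C-:1](C#N)[N+:4](c1cccc([N+](=O)[O-])c1)=[CH2:2]`. The step drawn here, read from left to right, is a ring opening of an aziridine to an azomethine ylide. Reading the two sides against each other, C1-C2 breaks and N4-C2 rises to a double bond. The product as drawn has a positive charge on N4 and a negative charge on C1.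

What would one expect from these structures alone? The forecaster reasoned that the two cyano groups on C1 would delocalize the negative charge, and that this would matter most. It reasoned that the nitro group would disfavour positive charge on N4 as a secondary effect. The forecaster expected the energy released by opening the ring to be largely spent on separating the charges. It expected the product to lie above the reactant. It expected the transition state to be late and to lie above the product.

What must be settled before a number can mean anything? Unless something else is named, an energy here is an electronic energy at ωB97M-V/def2-TZVP on geometries from B3LYP-D3(BJ)/def2-SVP in the gas phase, and a barrier is counted from the reactant at its lowest located minimum. How high is the saddle point? The calculation arrives at a barrier of 33.5 kcal/mol in electronic energy above the reactant at its lowest located minimum at ωB97M-V/def2-TZVP//B3LYP-D3(BJ)/def2-SVP in the gas phase. The blind forecast of 27.0 kcal/mol for the barrier in electronic energy above the reactant at its lowest located minimum at ωB97M-V/def2-TZVP//B3LYP-D3(BJ)/def2-SVP in the gas phase lies 6.5 kcal/mol under the calculated value.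

How much does that figure depend on the method, with the geometries kept? Set side by side, the barrier in electronic energy above the reactant at its lowest located minimum in the gas phase, always with the saddle point and the minima on both sides as optimised at B3LYP-D3(BJ)/def2-SVP, comes to 25.3 kcal/mol at B3LYP-D3(BJ)/def2-SVP, 26.8 kcal/mol at B3LYP-D3(BJ)/6-31G(d), 33.5 kcal/mol at M06-2X/6-311+G(d,p), 31.2 kcal/mol at ωB97X-D/def2-SVP and 33.5 kcal/mol at ωB97M-V/def2-TZVP. What does each change of method do on its own? Taken one at a time, in electronic energy in the gas phase, the change from B3LYP-D3(BJ)/def2-SVP to B3LYP-D3(BJ)/6-31G(d)//B3LYP-D3(BJ)/def2-SVP raises the barrier, counted from the reactant at its lowest located minimum, by 1.5 kcal/mol. Next, in electronic energy in the gas phase, the change from B3LYP-D3(BJ)/def2-SVP to M06-2X/6-311+G(d,p)//B3LYP-D3(BJ)/def2-SVP raises the barrier, counted from the reactant at its lowest located minimum, by 8.2 kcal/mol. Finally, in electronic energy in the gas phase, the change from B3LYP-D3(BJ)/def2-SVP to ωB97X-D/def2-SVP//B3LYP-D3(BJ)/def2-SVP raises the barrier, counted from the reactant at its lowest located minimum, by 5.9 kcal/mol.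

Where does the step lead? The path ends with an 8.7 kcal/mol reaction energy in electronic energy between the minima at the two ends of the path at ωB97M-V/def2-TZVP//B3LYP-D3(BJ)/def2-SVP in the gas phase. The same path shows a 0.7 kcal/mol reaction energy in electronic energy between the minima at the two ends of the path at B3LYP-D3(BJ)/def2-SVP in the gas phase. The two sides have an 8.7 kcal/mol reaction energy in electronic energy between the separate, relaxed molecules of the two sides at ωB97M-V/def2-TZVP//B3LYP-D3(BJ)/def2-SVP in the gas phase. The blind forecast of 13.0 kcal/mol for the reaction energy in electronic energy between the separate, relaxed molecules of the two sides at ωB97M-V/def2-TZVP//B3LYP-D3(BJ)/def2-SVP in the gas phase lies 4.3 kcal/mol over the calculated value.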